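`CC(=O)[C:9]1=[CH:6][S:1][C:2](C)(C)[CH:3]=[CH:4]1`

Notes to self on this ring opening. C2 carries two methyl groups and sits next to S1 in the ring. C9 carries an acetyl group and is bonded to C6 and C4. C6 holds one hydrogen and sits between S1 and C9. The ring as drawn has six members.

The whole step as drawn: `CC(=O)[C:9]1=[CH:6][S:1][C:2](C)(C)[CH:3]=[CH:4]1>>CC(=O)/[C:9]([CH:6]=[S:1])=[CH:4]/[CH:3]=[C:2](C)C`.

The step drawn here, read from left to right, is a six-electron ring opening of a 2H-thiopyran, in which the bond from sulfur to the saturated ring carbon breaks, to an open-chain thiocarbonyl compound with a cis middle double bond.

The bond drawn as breaking is S1-C2. On the right, S1-C6, C2-C3 and C4-C9 each rise to a double bond, while C3-C4 and C9-C6 each drop to a single bond.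

The forecaster reasoned that the two methyl groups on C2 should help that carbon as it turns trigonal, and that they should give a well-substituted alkene. The acetyl group on C9 should lower the energy of the open form somewhat. Against this, the forecaster argued that the new carbon-sulfur double bond would be a weak pi bond, so the open form should lie above the closed ring. It reasoned that the thiocarbonyl would make this case harder than the oxygen analogue, and it reasoned that the weaker carbon-sulfur single bond should partly compensate. From these the forecaster inferred a figure for the barrier. The forecaster concluded that a step going uphill should have a late transition state, with S1-C2 already long and the ring nearly flattened. The forecaster pictured a single cyclic transition state with no plateau, and it concluded that the path should run in one stage.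

Now the path itself. Energy conventions first: unless the sentence names something else, read every energy as electronic energy at B3LYP-D3(BJ)/def2-SVP in the gas phase and every barrier as measured from the minimum at the reactant end of the path. For the bonds, charges are IAO charges and bond orders are Wiberg bond orders in the IAO basis.

The bond to watch is S1-C2. 27% into the stretch of the path in which the bonds change, the electronic energy at B3LYP-D3(BJ)/def2-SVP in the gas phase stands at 14.4 kcal/mol above the minimum at the reactant end of the path; S1-C2 is 2.25 Å long (bond order 0.74).

Where does the transition state lie? The transition state lies at 75% of the stretch of the path in which the bonds change. As for its character, the blind forecast that the transition state would be late holds: early or late is judged here by the bond order: the breaking bond has come 81% of its way at the transition state (early under 40%, late over 60%), which makes it late; the place on the way, in per cent of the stretch, is a second measure.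

How high does it stand? The calculation gives a barrier of 30.9 kcal/mol in electronic energy above the minimum at the reactant end of the path at ωB97M-V/def2-TZVP//B3LYP-D3(BJ)/def2-SVP in the gas phase. Beside that comes a barrier of 23.2 kcal/mol in electronic energy above the minimum at the reactant end of the path at B3LYP-D3(BJ)/def2-SVP in the gas phase. The blind forecast of 27.0 kcal/mol for the barrier in electronic energy above the minimum at the reactant end of the path at B3LYP-D3(BJ)/def2-SVP in the gas phase proved 3.8 kcal/mol too high.

The shape of the path: the blind forecast that the path would run in one stage holds: along the path the bonds change in one stage.

Further along, the atoms to look at are S1 and C2 again. 98% into the stretch of the path in which the bonds change, the electronic energy at B3LYP-D3(BJ)/def2-SVP in the gas phase stands at 22.5 kcal/mol above the minimum at the reactant end of the path; S1-C2 is 2.96 Å long (bond order 0.09). The calculation finds a reaction energy of 20.9 kcal/mol in electronic energy between the minima at the two ends of the path at B3LYP-D3(BJ)/def2-SVP in the gas phase.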